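`[CH:9]#[N+:8][O-:3].COc1ccc(C[C:7]#[CH:2])cc1`

Notes to self on this step. The first partner is bare: C9 bears one hydrogen and a triple bond to N8, N8 carries the formal plus charge, and O3 on N8 carries the formal minus charge. The second partner is a terminal alkyne: C2 bears a hydrogen, and C7 bears a methylene that links on to a para-methoxyphenyl ring. The step as drawn: `[CH:9]#[N+:8][O-:3].COc1ccc(C[C:7]#[CH:2])cc1>>COc1ccc(C[c:7]2[cH:9][n:8][o:3][cH:2]2)cc1`. As drawn, from left to right, this step is a 1,3-dipolar cycloaddition of a nitrile oxide to an alkyne. Two bonds form, C9-C7 and O3-C2. The product holds a five-membered ring with nitrogen next to oxygen. The methylene stays on C7, and C2 keeps its hydrogen.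

What should the barrier look like from the structures alone? The forecaster reasoned that both linear partners must bend toward the new ring. It judged that the cost of this bending would govern the barrier. The forecaster assumed that the group on C7 would act as a weak alkyl substituent and should add slightly to the barrier. And the energy of the whole step? The forecaster reasoned that two pi bonds would be traded for two new single bonds and a new ring. It expected the alkyne to give a more exothermic step than an alkene would.

Over to the calculation. Barriers are counted from the separated molecules; unless something else is named they are given in electronic energy, in the gas phase, at ωB97M-V/def2-TZVP//B3LYP-D3(BJ)/def2-SVP. The calculation gives a barrier of 15.5 kcal/mol in electronic energy above the separated molecules at ωB97M-V/def2-TZVP//B3LYP-D3(BJ)/def2-SVP in the gas phase. The blind forecast of 12.0 kcal/mol for the barrier in electronic energy above the separated molecules at ωB97M-V/def2-TZVP//B3LYP-D3(BJ)/def2-SVP in the gas phase lies 3.5 kcal/mol under the calculated value.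

Now the ladder of energy kinds, bottom rung first. Zero-point energy brings us to a barrier of 16.8 kcal/mol in electronic energy with zero-point energy above the separated molecules at ωB97M-V/def2-TZVP//B3LYP-D3(BJ)/def2-SVP in the gas phase. Enthalpy is next, with a barrier of 15.9 kcal/mol in enthalpy above the separated molecules at ωB97M-V/def2-TZVP//B3LYP-D3(BJ)/def2-SVP in the gas phase. Harmonic free energy comes with a barrier of 27.9 kcal/mol in free energy (harmonic, 1 atm) above the separated molecules at ωB97M-V/def2-TZVP//B3LYP-D3(BJ)/def2-SVP in the gas phase. Low modes after Grimme give a barrier of 28.3 kcal/mol in free energy (low modes after Grimme, 1 atm) above the separated molecules at ωB97M-V/def2-TZVP//B3LYP-D3(BJ)/def2-SVP in the gas phase. The standard state for dissolved species is unit molar concentration, in place of unit pressure for a gas. On that footing the harmonic treatment yields a barrier of 26.0 kcal/mol in free energy (harmonic, 1 M) above the separated molecules at ωB97M-V/def2-TZVP//B3LYP-D3(BJ)/def2-SVP in the gas phase. The Grimme treatment of low modes yields a barrier of 26.4 kcal/mol in free energy (low modes after Grimme, 1 M) above the separated molecules at ωB97M-V/def2-TZVP//B3LYP-D3(BJ)/def2-SVP in the gas phase.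

Second question: where does the count start? The two partners also meet in a complex at the reactant end of the path, and that complex is a zero of its own. Starting there, the same saddle point stands at a barrier of 21.5 kcal/mol in electronic energy above the complex of the two partners at ωB97M-V/def2-TZVP//B3LYP-D3(BJ)/def2-SVP in the gas phase. From that zero the free-energy count shows a barrier of 24.0 kcal/mol in free energy (harmonic, 1 atm) above the complex of the two partners at ωB97M-V/def2-TZVP//B3LYP-D3(BJ)/def2-SVP in the gas phase. Next, how far apart the two zeros lie. Counted from the complex of the two partners the barrier in electronic energy at B3LYP-D3(BJ)/def2-SVP in the gas phase is 7.1 kcal/mol higher than counted from the separated molecules. Keep basis-set superposition in mind: with a double-zeta basis, partners that sit close use each other's basis functions, so the complex and the saddle point both come out a few kcal/mol too low relative to the separated molecules.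

Now where the step leads. The path ends on a -77.5 kcal/mol reaction energy in electronic energy between the minima at the two ends of the path at ωB97M-V/def2-TZVP//B3LYP-D3(BJ)/def2-SVP in the gas phase. The same two minima also carry a -74.1 kcal/mol reaction energy in electronic energy between the minima at the two ends of the path at B3LYP-D3(BJ)/def2-SVP in the gas phase. The two sides as separate molecules come to a -83.5 kcal/mol reaction energy in electronic energy between the separate, relaxed molecules of the two sides at ωB97M-V/def2-TZVP//B3LYP-D3(BJ)/def2-SVP in the gas phase. The blind forecast of -75.0 kcal/mol for the reaction energy in electronic energy between the separate, relaxed molecules of the two sides at ωB97M-V/def2-TZVP//B3LYP-D3(BJ)/def2-SVP in the gas phase lies 8.5 kcal/mol over the calculated value.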